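`C[C:9](C)([CH2:7]C#N)[N+:4](C)(C)[O-:2]>>C[C:9](C)=[CH:7]C#N.C[N:4](C)[OH:2]`

`C[C:9](C)([CH2:7]CC#N)[N+:4](C)(C)[O-:2]>>C[C:9](C)=[CH:7]CC#N.C[N:4](C)[OH:2]`

Read from left to right, both reactions drawn here are of one class: each is a Cope elimination.

The single change between the two structures is the group on C7: the cyano member carries a cyano group there, and the cyanomethyl member carries a cyanomethyl group, in which a methylene carbon stands between C7 and the cyano group. The rest of the two starting molecules is alike. Each is an amine oxide. N4 bears a formal positive charge and holds two methyl groups, O2 and C9, and O2 bears a formal negative charge. C9 holds two methyl groups of its own and is bonded to C7, which holds two hydrogens, H7 among them. In both reactions the H7-O2 bond forms, the H7-C7 bond breaks and the C9-N4 bond breaks. C7-C9 rises to a double bond. The changed group sits directly on a reacting atom: C7 loses its bond to H7, and the group stays attached to it. Each reaction gives two products. One is dimethylhydroxylamine, in which N4 holds two methyl groups and O2, and O2 holds the former H7. The other is an alkene with two methyl groups on C9 and, on C7, the cyano group in the cyano member and the cyanomethyl group in the cyanomethyl member.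

A gap is called only where it is larger than 1.0 kcal/mol; both members' barriers are counted from the reactant at its lowest located minimum; each structure is the one optimised at B3LYP-D3(BJ)/def2-SVP, whatever the level of its energy; electronic energy and the gas phase apply to every barrier here.

At B3LYP/def2-SVP the barrier is 10.1 kcal/mol for the cyano member and 15.4 kcal/mol for the cyanomethyl member; between the two lies a gap of 5.3 kcal/mol, the cyano member being the lower.

For the cyano member the barrier at B3LYP-D3(BJ)/def2-SVP is 10.9 kcal/mol, for the cyanomethyl member it is 15.5 kcal/mol; the cyano member's is the lower by 4.6 kcal/mol.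

The change from B3LYP/def2-SVP to B3LYP-D3(BJ)/def2-SVP moves the cyano member's barrier by +0.8 kcal/mol and the cyanomethyl member's by +0.1 kcal/mol; taken as the cyanomethyl member's barrier less the cyano member's, the gap is +5.3 kcal/mol at B3LYP/def2-SVP and +4.6 kcal/mol at B3LYP-D3(BJ)/def2-SVP, a move of 0.7 kcal/mol.

Across 65 counted pairs of 82 reactions in this class, by size, the median move is 1.0 kcal/mol for a barrier and 0.7 kcal/mol for a gap, and eight gaps of ten move by 1.8 kcal/mol or less; the order that is called at B3LYP/def2-SVP, in 49 pairs, stands at B3LYP-D3(BJ)/def2-SVP in 45, is turned round in none and is too close to call in 4; this pair is one of those counted.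

As for a further pair of this class, take the gap at B3LYP/def2-SVP as the estimate of the gap at B3LYP-D3(BJ)/def2-SVP, usually to within 1.8 kcal/mol; against a gap's 0.7 kcal/mol, a barrier's own median move is 1.0 kcal/mol: more, but not twice as much; how true either level is lies outside these numbers.

For this pair the gap's move is 0.7 kcal/mol: within the 1.8 kcal/mol that covers eight cases of ten; the cyano member has the lower barrier at B3LYP/def2-SVP and at B3LYP-D3(BJ)/def2-SVP alike: the order holds.

How often such an estimate holds was counted on some computed cases of the class; for further cases it may hold less often.

B3LYP-D3(BJ)/def2-SVP puts the barriers too low: on the same geometries ωB97M-V/def2-TZVP gives 17.2 kcal/mol for the cyano member and 25.7 kcal/mol for the cyanomethyl member.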